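What happens to the barrier and the transition state of the reaction `CC(C)/[CH:2]=[S+:8]/[O-:4].CCOC(=O)C[C:5]#[CH:9]>>CCOC(=O)C[C:5]1=[CH:9][O:4][S:8][C@H:2]1C(C)C` when the ethoxycarbonyl group of the alkyne is exchanged for a trifluoromethyl group?

Two bonds form, C2-C5 and O4-C9. C2-S8 drops to a single bond, and C5-C9, drawn as a triple bond in the alkyne, is drawn as a double bond in the product. The molecule `CC(C)/[CH:2]=[S+:8]/[O-:4]` is common to both reactions and brings C2, S8 and O4, while the alkyne brings C5 and C9. The product ring holds five atoms: C5, C9, O4, S8 and C2.

The one change lies in the alkyne: `[CH:9]#[C:5]CC(=O)OCC` is the ethoxycarbonyl member and `[CH:9]#[C:5]CC(F)(F)F` the trifluoromethyl member. In both, the varied group sits on the methylene carbon attached to C5. C5 takes part in the new bond C2-C5, whereas the methylene carbon keeps the bonds it has, and the group is one atom removed from the reacting atoms. Does the barrier respond to a change at this distance? If it does, does a trace appear at C2-C5, on the carbon that carries the methylene, or at O4-C9, on the other alkyne carbon? And does the energy of the whole step respond as well?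

Unless the sentence names something else, read every energy as electronic energy at ωB97M-V/def2-TZVP on geometries from B3LYP-D3(BJ)/def2-SVP in the gas phase and every barrier as measured from the separated molecules. Taking the two alkynes in turn, from the trifluoromethyl member to the ethoxycarbonyl member the barrier in electronic energy above the separated molecules at ωB97M-V/def2-TZVP//B3LYP-D3(BJ)/def2-SVP in the gas phase goes down by 1.6 kcal/mol, from 22.2 kcal/mol to 20.6 kcal/mol.

Now the saddle point of each member, one bond at a time. By bond order is meant the Wiberg bond order in the IAO basis, by charge the IAO charge, at B3LYP-D3(BJ)/def2-SVP. C5 carries the methylene carbon, and the bond to look at next is C2-C5. How long is it, and how long is O4-C9 beside it? The ethoxycarbonyl member shows lengths of 2.29 Å for C2-C5 and 2.05 Å for O4-C9 at the transition state of the ethoxycarbonyl member, and the trifluoromethyl member shows lengths of 2.29 Å for C2-C5 and 2.09 Å for O4-C9 at the transition state of the trifluoromethyl member. Bond by bond and atom by atom, the two members are about the same in the C2-C5 distance, the charge on C2, the charge on O4, the charge on C5 and the charge on C9, all at the transition state. The remaining contact is O4-C9, at the alkyne carbon that carries hydrogen. Here O4-C9 at the transition state of the trifluoromethyl member, 2.09 Å, is longer than that bond at the transition state of the ethoxycarbonyl member, 2.05 Å.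

How evenly do the new bonds grow within one member? C2-C5 and O4-C9 are about equally far along at the transition state of the ethoxycarbonyl member, and C2-C5 and O4-C9 are about equally far along at the transition state of the trifluoromethyl member. And where on the path does the saddle point stand? The transition state is early in both members.

The step closes at the product ring in both reactions. What energy separates the two sides? The reaction energy in electronic energy between the separate, relaxed molecules of the two sides at ωB97M-V/def2-TZVP//B3LYP-D3(BJ)/def2-SVP in the gas phase for the trifluoromethyl member, -54.2 kcal/mol, and that for the ethoxycarbonyl member, -54.3 kcal/mol, are about the same.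

The pair can also be read at the level used for the geometries, where the barrier in electronic energy above the separated molecules at B3LYP-D3(BJ)/def2-SVP in the gas phase for the trifluoromethyl member, 11.6 kcal/mol, is higher than that for the ethoxycarbonyl member, 9.6 kcal/mol.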